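`C[C:3]#[N+:1][S-:7].CO[C:9]#[CH:4]`

Student: Which groups sit at the reacting atoms of this step, and which bonds change?

Tutor: A methyl group sits on C3 of the nitrile sulfide and a methoxy group sits on C9 of the alkyne: `C[C:3]#[N+:1][S-:7].CO[C:9]#[CH:4]>>CO[c:9]1[s:7][n:1][c:3](C)[cH:4]1`. The step drawn here, read from left to right, is a 1,3-dipolar cycloaddition of a nitrile sulfide to an alkyne. In the nitrile sulfide, C3 is triple-bonded to N1, which bears the positive formal charge, and N1 is bonded to S7, which bears the negative one. The alkyne has its triple bond between C9 and C4, and C4 carries one hydrogen. C3-C4 forms, joining the methyl-bearing carbon to the hydrogen-bearing one, and S7-C9 forms at the methoxy-bearing carbon. The product is a five-membered ring of S7, N1, C3, C4 and C9 with no formal charges, in which C3-N1 and C4-C9 are each drawn as double bonds.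

No structure was relaxed in a solvent model: each such model acts on the gas-phase geometries as they are; all barriers rest on electronic energies from B3LYP-D3(BJ)/def2-SVP; the zero of every barrier is the separated molecules. This step's barrier is 7.9 kcal/mol in the gas phase and 9.3 kcal/mol in a conductor-like polarizable continuum model of toluene, and the shift is +1.4 kcal/mol. Taking the 413 counted steps of the class together, the same change of medium shifts the barrier by +1.3 kcal/mol in the median, and by +1.0 kcal/mol to +2.0 kcal/mol in eight of ten; this step, itself counted, lies within that span. For a further step that belongs to this class, the estimate of the barrier in the conductor-like model of toluene is the value in the gas phase plus 1.3 kcal/mol, the margin being 0.7 kcal/mol, the span's greatest distance from the median; the margin is on the shift alone, not on how true the continuum model is; with 0.7 kcal/mol of margin on 1.3 kcal/mol, eight cases of ten share the sign of the shift, while its size runs from +1.0 kcal/mol to +2.0 kcal/mol. Taking this step as the case, 7.9 kcal/mol plus 1.3 kcal/mol is 9.2 kcal/mol, while the conductor-like model of toluene gives 9.3 kcal/mol, and that leaves 0.1 kcal/mol, inside the margin; without the 1.3 kcal/mol of the rule the gap is 1.4 kcal/mol.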